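The reacting atoms of `Brc1ccc([C@@H:8]2[CH2:4][CH:6]=[N:2]2)cc1` carry one substituent between them: a para-bromophenyl group on C8. Beside that group C8 holds one hydrogen, and it is the one stereocentre of the molecule as drawn. Its neighbours in the ring are C4, a methylene carbon with two hydrogens, and N2, which bears no substituent. C6 stands between C4 and N2, carries one hydrogen and is joined to N2 by a double bond. The small ring has four members, three carbons and one nitrogen, and it is a cyclic imine. The benzene ring is attached to it through a single bond and bears the bromine para to that attachment.

The reaction opens the small ring at one place: C4-C8 breaks. In the same step, C4-C6 rises to a double bond, N2-C8 rises to a double bond, and C6-N2 drops to a single bond. The four ring atoms end as an open chain running C8, N2, C6, C4.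

The product is `Brc1ccc(/[CH:8]=[N:2]\[CH:6]=[CH2:4])cc1`. C8 is now the carbon of an imine and keeps the para-bromophenyl group and its hydrogen. N2 carries a vinyl group made up of C6, with its one hydrogen, and C4, the terminal methylene with its two. The bromine stays para on the benzene ring, and no hydrogen changes its atom. As drawn, the para-bromophenyl group and the vinyl group stand on the same side of the imine double bond, and the product has no stereocentre.

A card of this reaction's class is counted over 44 reactions that we have computed ourselves, each with a path that joins its two ends; each is, as drawn, a four-electron ring opening of a 1-azetine; all of them are computed here along the path that forms the new carbon-nitrogen double bond in the (Z) form, and start from a 1-azetine with a group at position 4, the saturated carbon on nitrogen. The level is ωB97M-V/def2-TZVP//B3LYP-D3(BJ)/def2-SVP in the gas phase, the energies are electronic, and a barrier counts from the minimum at the reactant end of the path. The card's barriers have a median of 39.2 kcal/mol; eight of ten lie between 35.7 kcal/mol and 42.9 kcal/mol. Tried on its own members, each left out in turn, the median of the others misses the calculated barrier by 1.9 kcal/mol on the mean; 68% of these estimates lie within two kcal/mol. This reaction's own estimate, made without it, is 39.2 kcal/mol. Its calculated barrier is 39.2 kcal/mol. That lies inside the span of the card's middle eight tenths. The estimate came out exactly right, to the tenth; the card's mean error is 1.9 kcal/mol. At the saddle point, C4-C8 measures 2.13 Å to 2.17 Å in eight of ten of the card's reactions, 2.16 Å by the card's estimate and 2.16 Å in the calculation. Judged by how far the bond changes have come, the transition state is central.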